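The step as drawn is `c1ccc([C:7]#[N+:4][S-:6])cc1.CC(=O)OC[C:8]#[C:5]C>>CC(=O)OC[c:8]1[c:7](-c2ccccc2)[n:4][s:6][c:5]1C`. On the left, C7 carries a phenyl ring and is triply bonded to N4, which bears the sulfur S6; N4 has the formal positive charge and S6 the formal negative one. In the second reactant, a triple bond joins C8 and C5. C5 carries a methyl group, and C8 carries a methylene group that links it through oxygen to the acetyl end of an ester. The phenyl-bearing carbon thus meets the carbon with the ester arm, and the sulfur meets the carbon with the methyl group. C7-C8 is one new bond and S6-C5 is the other. The product as drawn has a five-membered ring in which nitrogen and sulfur are neighbours, and the phenyl, methyl and ester-bearing methylene groups all stay on its carbons. As drawn, from left to right, this step is a 1,3-dipolar cycloaddition of a nitrile sulfide to an alkyne.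

The saddle point of this step and the minima on both sides were optimised at B3LYP-D3(BJ)/def2-SVP in the gas phase; the other levels are single points on those structures. How high is the barrier at the level that supplied the structures? What do B3LYP/6-31G(d) and M06-2X/6-31G(d) give on them, and how far does each number stand from the first? These questions concern this one saddle point, and the discussion offers no ranking of the levels.

Energies are given in electronic energy at B3LYP-D3(BJ)/def2-SVP in the gas phase and a barrier is counted from the separated molecules, unless something else is named. The calculation on the optimised structures finds a barrier that comes to 6.9 kcal/mol above the separated molecules, in electronic energy at B3LYP-D3(BJ)/def2-SVP in the gas phase. The first of the single points yields a barrier that comes to 20.1 kcal/mol above the separated molecules, in electronic energy at B3LYP/6-31G(d)//B3LYP-D3(BJ)/def2-SVP in the gas phase. The second yields a barrier that comes to 11.2 kcal/mol above the separated molecules, in electronic energy at M06-2X/6-31G(d)//B3LYP-D3(BJ)/def2-SVP in the gas phase.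

Now the two ends of the step. The level of the geometry gives a reaction energy of -80.8 kcal/mol between the separate, relaxed molecules of the two sides, in electronic energy at B3LYP-D3(BJ)/def2-SVP in the gas phase. The first single point returns a reaction energy of -69.3 kcal/mol between the separate, relaxed molecules of the two sides, in electronic energy at B3LYP/6-31G(d)//B3LYP-D3(BJ)/def2-SVP in the gas phase. The second returns a reaction energy of -82.5 kcal/mol between the separate, relaxed molecules of the two sides, in electronic energy at M06-2X/6-31G(d)//B3LYP-D3(BJ)/def2-SVP in the gas phase.

How far does each barrier stand from the one at the level of the geometry? Set against B3LYP-D3(BJ)/def2-SVP, B3LYP/6-31G(d)//B3LYP-D3(BJ)/def2-SVP raises the barrier, counted from the separated molecules, by 13.2 kcal/mol; both barriers are in electronic energy in the gas phase. Set against B3LYP-D3(BJ)/def2-SVP, M06-2X/6-31G(d)//B3LYP-D3(BJ)/def2-SVP raises the barrier, counted from the separated molecules, by 4.3 kcal/mol; both barriers are in electronic energy in the gas phase.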